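Let us start with the diene as drawn, `CO[C:1]1=[CH:8]C[CH:4]=[CH:3]1`. It is a five-membered ring. C1 carries the methoxy group and stands between C8 and C3. C8 is double-bonded to C1, C3 is double-bonded to C4, and a methylene carbon joins C4 to C8. The two ends of the diene, C4 and C8, are therefore tied together through one carbon. C8 sits directly beside the methoxy-bearing carbon, while C3 stands between that carbon and C4. The other molecule is `c1coc([CH:2]=[O:9])n1`. C2 is the aldehyde carbon, double-bonded to O9, and it bears the oxazole ring at the ring carbon between oxygen and nitrogen.

The diene has two ends and the carbonyl group has two ends, so two pairings exist, and each comes in two shapes, endo and exo. On the meta paths, C8-C2 forms and C4-O9 forms. We write the endo meta path as `CO[C:1]1=[CH:8]C[CH:4]=[CH:3]1.c1coc([CH:2]=[O:9])n1>>CO[C:1]1=[CH:3][C@@H:4]2C[C@H:8]1[C@H:2](c1ncco1)[O:9]2` and the exo meta path as `CO[C:1]1=[CH:8]C[CH:4]=[CH:3]1.c1coc([CH:2]=[O:9])n1>>CO[C:1]1=[CH:3][C@@H:4]2C[C@H:8]1[C@@H:2](c1ncco1)[O:9]2`. On the para paths, C4-C2 forms and C8-O9 forms. We write the endo para path as `CO[C:1]1=[CH:8]C[CH:4]=[CH:3]1.c1coc([CH:2]=[O:9])n1>>CO[C:1]1=[CH:3][C@@H:4]2C[C@H:8]1[O:9][C@@H:2]2c1ncco1` and the exo para path as `CO[C:1]1=[CH:8]C[CH:4]=[CH:3]1.c1coc([CH:2]=[O:9])n1>>CO[C:1]1=[CH:3][C@H:4]2C[C@@H:8]1[O:9][C@@H:2]2c1ncco1`. In all four, C1-C3 rises to a double bond, C3-C4 drops to a single bond, C8-C1 drops to a single bond and C2-O9 drops to a single bond. At the transition state of each path, the reacting atoms form a ring of six atoms.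

What should the structures alone tell us? The forecaster reasoned that the methoxy group on C1 would push electron density into C8, and that C8 would be the most nucleophilic atom of the diene. It expected C2 to be the electrophilic end of the carbonyl group. The forecaster argued that a C8-C2 bond running ahead of C4-O9 would leave positive character spread over C4, C3 and C1, where the methoxy group could stabilise it. The forecaster reasoned that the para paths would put that positive charge out of the methoxy group's reach. The forecaster expected that both meta paths would lie below both para paths. The forecaster thought that the flat oxazole ring would gain attractive overlap in the endo orientation, and that endo would lie slightly below exo for both pairings.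

Unless something else is named, barriers are counted from the separated molecules and given in electronic energy, in the gas phase, at ωB97M-V/def2-TZVP//B3LYP-D3(BJ)/def2-SVP. As to the four barriers, the blind forecast that the barriers would rise in the order the endo meta path, the exo meta path, the endo para path and the exo para path holds: in rising order of the barrier in electronic energy above the separated molecules at ωB97M-V/def2-TZVP//B3LYP-D3(BJ)/def2-SVP in the gas phase: the endo meta path, 12.3 kcal/mol; the exo meta path, 13.7 kcal/mol; the endo para path, 19.4 kcal/mol; the exo para path, 21.0 kcal/mol.

Now we walk up to the saddle points themselves. For this stretch, by bond order is meant the Wiberg bond order in the IAO basis, by charge the IAO charge, at B3LYP-D3(BJ)/def2-SVP. The transition state is central in all four paths. We take the two new bonds of each path in turn.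

C8-C2 has covered 58% of the way to its product bond order at the transition state of the endo meta path, and C4-O9 has covered 35% of the way to its product bond order. At the transition state of the endo meta path, C4-O9 is less advanced than C8-C2. C8-C2 has covered 60% of the way to its product bond order at the transition state of the exo meta path, and C4-O9 has covered 35% of the way to its product bond order. C8-C2 is further along than C4-O9 at the transition state of the exo meta path.

On the para side the labels swap: C4 meets C2 and C8 meets O9. C4-C2 has covered 55% of the way to its product bond order at the transition state of the endo para path, and C8-O9 has covered 43% of the way to its product bond order. C4-C2 has covered 54% of the way to its product bond order at the transition state of the exo para path, and C8-O9 has covered 43% of the way to its product bond order.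

What do the two ends of the diene carry at these saddle points? The endo meta path has a charge of -0.18 e on C8 at the transition state of the endo meta path beside a charge of 0.01 e on C4. The exo meta path has a charge of -0.18 e on C8 at the transition state of the exo meta path beside a charge of 0.01 e on C4. The endo para path has a charge of -0.12 e on C4 at the transition state of the endo para path beside a charge of -0.05 e on C8. The exo para path has a charge of -0.12 e on C4 at the transition state of the exo para path beside a charge of -0.04 e on C8.

Let us set the two meta paths side by side. The endo meta path is favoured over the exo meta path, of the paths computed. In the calculation, the barrier in electronic energy above the separated molecules at ωB97M-V/def2-TZVP//B3LYP-D3(BJ)/def2-SVP in the gas phase of the exo meta path lies 1.4 kcal/mol above that of the endo meta path. Across the fork in regiochemistry, the barrier in electronic energy above the separated molecules at ωB97M-V/def2-TZVP//B3LYP-D3(BJ)/def2-SVP in the gas phase of the endo meta path lies 7.1 kcal/mol below that of the endo para path. With the exo para path set beside it, the barrier in electronic energy above the separated molecules at ωB97M-V/def2-TZVP//B3LYP-D3(BJ)/def2-SVP in the gas phase of the endo meta path lies 8.7 kcal/mol below that of the exo para path.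

We turn to the carbonyl atoms at the saddle points, beginning with the carbon. In rising order of the charge on C2 at the transition state: the endo para path, 0.10 e, and the exo para path, 0.10 e, about the same; the endo meta path, 0.13 e, and the exo meta path, 0.13 e, about the same. Does the charge on C2 at the transition state go along with the barrier?

Among the four paths, in every pair that differs in both, the lower barrier in electronic energy above the separated molecules at ωB97M-V/def2-TZVP//B3LYP-D3(BJ)/def2-SVP in the gas phase goes with the more positive charge on C2 at the transition state; in two further pairs the barrier differs though that charge does not.

Next we turn to O9. In rising order of the charge on O9 at the transition state: the exo meta path, -0.51 e, and the endo meta path, -0.50 e, about the same; the endo para path, -0.46 e, and the exo para path, -0.45 e, about the same. Does the charge on O9 at the transition state go along with the barrier?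

Among the four paths, in every pair that differs in both, the lower barrier in electronic energy above the separated molecules at ωB97M-V/def2-TZVP//B3LYP-D3(BJ)/def2-SVP in the gas phase goes with the more negative charge on O9 at the transition state; in two further pairs the barrier differs though that charge does not.

Now the products. In rising order of the reaction energy in electronic energy between the separate, relaxed molecules of the two sides at ωB97M-V/def2-TZVP//B3LYP-D3(BJ)/def2-SVP in the gas phase: the endo meta path, -15.3 kcal/mol, and the exo meta path, -14.6 kcal/mol, about the same; the exo para path, -13.4 kcal/mol, and the endo para path, -13.2 kcal/mol, about the same. Does the reaction energy go along with the barrier here?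

Among the four paths, in every pair that differs in both, the lower barrier in electronic energy above the separated molecules at ωB97M-V/def2-TZVP//B3LYP-D3(BJ)/def2-SVP in the gas phase goes with the lower reaction energy between the separate, relaxed molecules of the two sides; in two further pairs the barrier differs though the reaction energy does not.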